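Question: for the step `COc1cccc(-c2cc[c:1](-[c:9]3[n:2][o:3][c:4](=O)[o:5]3)cn2)c1>>COc1cccc(-c2cc[c:1]([N:2]=[C:9]=[O:5])cn2)c1.O=[C:4]=[O:3]`, which bonds change, in what order do they change along the path, and where does the transition state lie?

Start from the reactant `COc1cccc(-c2cc[c:1](-[c:9]3[n:2][o:3][c:4](=O)[o:5]3)cn2)c1`. A pyridine ring carries two groups: a methoxyphenyl group on the carbon next to the ring nitrogen, and a five-membered dioxazolone ring on the carbon across the ring from that one. That second carbon is C1. The atom bound to C1 is C9, which stands between N2 and O5 in the heterocycle. N2 is bonded to O3, O3 to the carbonyl carbon C4, and C4 to O5, which closes the loop back to C9. On the other side stand the isocyanate `COc1cccc(-c2cc[c:1]([N:2]=[C:9]=[O:5])cn2)c1`, in which C1 carries N2, N2 carries C9 and C9 carries O5, and carbon dioxide `O=[C:4]=[O:3]`, which holds C4 and O3. Comparing the two sides, C1-N2 forms, while C1-C9, N2-O3 and C4-O5 break. C9-O5 gains double-bond character, and so does O3-C4. One bond forms and three break, all in the same step. As drawn, from left to right, this step is a loss of carbon dioxide from a dioxazolone to an isocyanate (the Lossen type).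

For the numbers that come next, energies are given in electronic energy at B3LYP-D3(BJ)/def2-SVP in the gas phase, unless something else is named, and a barrier is counted from the minimum at the reactant end of the path. Throughout, by bond order is meant the Wiberg bond order in the IAO basis, by charge the IAO charge.

Take the ring bonds N2-O3 and C4-O5, and the forming bond C1-N2 beside them, at a point on the climb: 24% into the stretch of the path in which the bonds change, the electronic energy at B3LYP-D3(BJ)/def2-SVP in the gas phase stands at 36.9 kcal/mol above the minimum at the reactant end of the path; C1-N2 is 2.25 Å long (bond order 0.07), C1-C9 is 1.50 Å long (0.93), N2-O3 is 1.75 Å long (0.62), C4-O5 is 1.91 Å long (0.40). Where does the transition state lie? The transition state lies at 35% of the stretch of the path in which the bonds change. How high does it stand? The computed climb comes to a barrier of 41.5 kcal/mol in electronic energy above the minimum at the reactant end of the path at B3LYP-D3(BJ)/def2-SVP in the gas phase. Right beside it stands a barrier of 44.6 kcal/mol in electronic energy above the minimum at the reactant end of the path at ωB97M-V/def2-TZVP//B3LYP-D3(BJ)/def2-SVP in the gas phase. How far have the four bonds come there? The four forming and breaking bonds have made 45% of their change in bond order at the transition state, on average: by that measure (under 40% early, over 60% late) it is central; where it lies on the way, in per cent of the stretch, is another measure.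

The path runs in one stage. Do the bonds change together or one after the other? Along the path C1-N2 lags behind C4-O5, and along the path C1-C9 lags behind N2-O3. For the two bonds on C1, C1-N2 reaches half of its change at 60% of the stretch of the path in which the bonds change, and C1-C9 reaches half of its change at 62% of that stretch. In the ring, C4-O5 reaches half of its change at 19% of that stretch, and N2-O3 reaches half of its change at 29% of that stretch. At the transition state itself, C1-C9 and C1-N2 are about equally far along at the transition state.

Now look again at C1, between N2 and C9: 98% into the stretch of the path in which the bonds change, the electronic energy at B3LYP-D3(BJ)/def2-SVP in the gas phase stands at 15.4 kcal/mol below the minimum at the reactant end of the path; C1-N2 is 1.44 Å long (bond order 0.93), C1-C9 is 2.03 Å long (0.09), N2-O3 is 2.72 Å long (0.00), C4-O5 is 2.57 Å long (0.01). The point at 98% of that stretch is not the path's end: its energy stands 30.6 kcal/mol above the minimum at the product end of the path. The step has a reaction energy in electronic energy between the minima at the two ends of the path at B3LYP-D3(BJ)/def2-SVP in the gas phase that comes to -46.0 kcal/mol.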